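`COC(OC)[C@H:6]1[CH:4]=[C:2](OC)[C:1]1=O`

A: Start with what sits where in the four-membered ring. C1 carries the carbonyl oxygen, and its neighbour C2 carries a methoxy group. C4 bears only a hydrogen and is joined to C2 by the ring's double bond. C6 is the saturated carbon: it holds a hydrogen and the dimethoxymethyl group, and it closes the ring back to C1.

B: So the dimethoxymethyl group stands outside the ring, on C6. What is the step as drawn?

A: The step is `COC(OC)[C@H:6]1[CH:4]=[C:2](OC)[C:1]1=O>>COC(OC)/[CH:6]=[CH:4]/[C:2](OC)=[C:1]=O`. The step drawn here, read from left to right, is an electrocyclic ring opening of a cyclobutenone to a vinylketene.

B: Which bonds have to change?

A: Read them off the two sides. C1-C6 breaks. C2-C4 drops to a single bond. C1-C2 rises to a double bond. C4-C6 rises to a double bond.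

B: Does anything change outside those four atoms?

A: As drawn, no. All four changes lie among C1, C2, C4 and C6, and the methoxy and dimethoxymethyl groups keep their own bonds.

B: And the product side?

A: The chain runs from the dimethoxymethyl group through C6 and C4 to C2, which still carries its methoxy group, and on to C1, which keeps its oxygen.

B: What would one expect from the structures alone?

A: The forecaster reasoned that the bond breaking and the reorganisation of the pi system should run together in a single smooth stage, with no intermediate-like plateau. The forecaster reasoned that the ketene taking shape and the polarisation of the breaking bond should ease the opening, and that the methoxy group on C2 should lower the cost further. The forecaster expected the two ends of the reaction to lie close in energy, or the product end somewhat below. The forecaster concluded that the transition state should come central on the path.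

B: Which bond do we follow along the path?

A: C1-C6, the one that breaks. For what comes next, energies are given in electronic energy at B3LYP-D3(BJ)/def2-SVP in the gas phase, unless something else is named, and a barrier is counted from the minimum at the reactant end of the path. Likewise, charges are IAO charges and bond orders are Wiberg bond orders in the IAO basis.

B: Take the opening point of the stretch. Where do the atoms stand there?

A: At 2% of the stretch of the path in which the bonds change the electronic energy at B3LYP-D3(BJ)/def2-SVP in the gas phase is 9.9 kcal/mol above the minimum at the reactant end of the path, with C1-C6 at 1.65 Å (bond order 0.86).

B: Where on this stretch does the transition state lie?

A: The transition state comes at 62% of the stretch of the path in which the bonds change. The blind forecast that the transition state would be central does not hold: judged by how far the bond changes have come, the transition state is late.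

B: How high is that saddle point?

A: The calculation finds a 28.0 kcal/mol barrier in electronic energy above the minimum at the reactant end of the path at B3LYP-D3(BJ)/def2-SVP in the gas phase. Beside it stands a 31.3 kcal/mol barrier in electronic energy above the minimum at the reactant end of the path at ωB97M-V/def2-TZVP//B3LYP-D3(BJ)/def2-SVP in the gas phase. The blind forecast of 28.0 kcal/mol for the barrier in electronic energy above the minimum at the reactant end of the path at B3LYP-D3(BJ)/def2-SVP in the gas phase was exactly right, which counts as a hit.

B: And the profile between the two ends? Is there any stop on the way?

A: On the shape, the blind forecast that the path would run in one stage holds: the path runs in one stage.

B: Then go past the top. What is left of C1-C6 toward the close of the stretch?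

A: At 96% of the stretch of the path in which the bonds change the electronic energy at B3LYP-D3(BJ)/def2-SVP in the gas phase is 21.1 kcal/mol above the minimum at the reactant end of the path, with C1-C6 at 2.56 Å (bond order 0.12). At 96% of that stretch the path is not yet at its end: the energy there lies 11.2 kcal/mol above the minimum at the product end of the path. The calculation gives a reaction energy in electronic energy between the minima at the two ends of the path at B3LYP-D3(BJ)/def2-SVP in the gas phase that comes to 9.9 kcal/mol. At this level the product end lies higher, relative to the reactant end, than the forecaster expected.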